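`CCC(C)(C)[C@@:9]1([Cl:7])[N:8]=[N:5]1`

Let's begin at the ring. We are looking at a ring of three atoms. C9 carries the chlorine Cl7 and a quaternary carbon, and that carbon bears two methyl groups and an ethyl group. The remaining two bonds of C9 go to N8 and N5, and those two nitrogens are joined to each other by a double bond. Let us write the step on the board as drawn: `CCC(C)(C)[C@@:9]1([Cl:7])[N:8]=[N:5]1>>CCC(C)(C)[C:9][Cl:7].[N:8]#[N:5]`.

As drawn, from left to right, this step is a loss of dinitrogen from a diazirine to a carbene.

Reading across, C9-N8 breaks and C9-N5 breaks in the same step. N8-N5, double on the left, is drawn triple on the right. C9 stays attached to Cl7 and to the quaternary carbon.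

Now for our questions. How high is the saddle point between these two ends? When one of us says "the barrier", which number is meant? What becomes of that number if we keep the structures exactly as they are and change the level? What does a continuum medium do to it? And where does the step end?

First, the bookkeeping for everything on this board: energies are given in electronic energy at ωB97M-V/def2-TZVP//B3LYP-D3(BJ)/def2-SVP in the gas phase, unless something else is named, and a barrier is counted from the reactant at its lowest located minimum. With that agreed, the loss of both ring bonds at C9 faces a 36.1 kcal/mol barrier in electronic energy above the reactant at its lowest located minimum at ωB97M-V/def2-TZVP//B3LYP-D3(BJ)/def2-SVP in the gas phase.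

That is the same saddle point we will now write down several times, so let us put the entries side by side. Keeping the structures of the saddle point and of the minima on both sides as B3LYP-D3(BJ)/def2-SVP gave them, the barrier in electronic energy above the reactant at its lowest located minimum in the gas phase is 35.8 kcal/mol at B3LYP-D3(BJ)/def2-SVP, 33.7 kcal/mol at B3LYP-D3(BJ)/6-31G(d), 39.9 kcal/mol at M06-2X/6-311+G(d,p), 42.3 kcal/mol at PBE0-D3(BJ)/def2-SVP and 36.1 kcal/mol at ωB97M-V/def2-TZVP.

We can also read each entry against the level that supplied the geometries. Taking three of them in turn, set against B3LYP-D3(BJ)/def2-SVP, B3LYP-D3(BJ)/6-31G(d)//B3LYP-D3(BJ)/def2-SVP lowers the barrier, counted from the reactant at its lowest located minimum, by 2.1 kcal/mol, both in electronic energy in the gas phase. Next, set against B3LYP-D3(BJ)/def2-SVP, M06-2X/6-311+G(d,p)//B3LYP-D3(BJ)/def2-SVP raises the barrier, counted from the reactant at its lowest located minimum, by 4.1 kcal/mol, both in electronic energy in the gas phase. And for our third entry, set against B3LYP-D3(BJ)/def2-SVP, PBE0-D3(BJ)/def2-SVP//B3LYP-D3(BJ)/def2-SVP raises the barrier, counted from the reactant at its lowest located minimum, by 6.5 kcal/mol, both in electronic energy in the gas phase.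

Last on the board come the continuum media, two lines at a time. Going from the gas phase to a conductor-like polarizable continuum model of acetonitrile at B3LYP-D3(BJ)/def2-SVP, in electronic energy, moves the barrier, counted from the reactant at its lowest located minimum, by 0.1 kcal/mol, which counts as about the same, and going from the gas phase to the SMD (solvation model based on density) continuum model of acetonitrile at B3LYP-D3(BJ)/def2-SVP, in electronic energy, moves the barrier, counted from the reactant at its lowest located minimum, by 0.5 kcal/mol, which counts as about the same. On the next two lines, going from the gas phase to a conductor-like polarizable continuum model of toluene at B3LYP-D3(BJ)/def2-SVP, in electronic energy, moves the barrier, counted from the reactant at its lowest located minimum, by 0.1 kcal/mol, which counts as about the same, and going from the gas phase to the SMD (solvation model based on density) continuum model of toluene at B3LYP-D3(BJ)/def2-SVP, in electronic energy, moves the barrier, counted from the reactant at its lowest located minimum, by 0.2 kcal/mol, which counts as about the same.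

That leaves the far end of the path, with the two products on the right of our drawing. The path shows a 13.2 kcal/mol reaction energy in electronic energy between the minima at the two ends of the path at B3LYP-D3(BJ)/def2-SVP in the gas phase. It also shows a 7.9 kcal/mol reaction energy in electronic energy between the minima at the two ends of the path at ωB97M-V/def2-TZVP//B3LYP-D3(BJ)/def2-SVP in the gas phase.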